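Student: If somebody sees only the drawn structures of this ring closure, how high a barrier and what kind of saddle point do they arrive at, and how does that compare with the calculation?

Tutor: Let us begin with what the forecaster could see. It had the reactant `O=[C:2](OC[C:5](O)=[O:3])[OH:6]`, the product `O=[C:2]1OC[C:5](O)([OH:6])[O:3]1`, the list of bonds that change, the level of theory and the medium. It had no energy, no length and no bond order from any calculation.

The drawings themselves say a good deal. In the reactant, C2 carries the hydroxyl oxygen O6, and C5 is the carbon of the acid group, doubly bonded to O3. In the product, C5-O6 is a new bond, C2-O3 is a new bond that closes a ring of five atoms, and C2-O6 is lost. C5-O3 drops to a single bond. The four reacting atoms C2, O6, C5 and O3 make up a ring of four at the saddle point.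

Now the reasoning. The forecaster reasoned that handing a hydroxyl oxygen from one carbon to another through four centres would force poor orbital alignment. It thought that the electrophilic character of the two carbonyl carbons could not make up for that demand, so the barrier should be high. The forecaster judged that the product would lie above the reactant, because a strong carbonyl group would be given up for two single carbon-oxygen bonds at a tetrahedral carbon. The forecaster inferred that the transition state should therefore look like the product and be late. It expected the bond from C2 to the hydroxyl oxygen to be much stretched there, and it expected the new bond from that oxygen to C5 to be somewhat shorter than the stretched one.

Next, the geometry at the saddle point. The calculation gives lengths of 1.73 Å for C5-O6 and 1.91 Å for C2-O3 and 1.89 Å for C2-O6 at the transition state. For what the bond orders mean, charges are IAO charges and bond orders are Wiberg bond orders in the IAO basis, at B3LYP-D3(BJ)/def2-SVP on the data set's geometries. On how far each bond stands: C5-O6 has made 51% of its change in bond order at the transition state, and C2-O6 has made 65% of its change in bond order. For the ring-closing bond, C2-O3 has made 35% of its change in bond order. The calculation also finds that on average the three forming and breaking bonds stand at 50% of their change in bond order.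

Now the energies, and a word on convention is due: barriers are counted from the reactant as the data set optimised it on its own; unless something else is named they are given in electronic energy, in the gas phase, at B3LYP-D3/TZVP. The energies are the RGD1 data set's own, at B3LYP-D3/TZVP; the set assigned the saddle point to this reaction with a trained classifier and reports no path followed from it at a DFT level; bond orders and charges are ours, at B3LYP-D3(BJ)/def2-SVP on the data set's geometries. For the forward direction the calculation gives a barrier of 67.2 kcal/mol in electronic energy at B3LYP-D3/TZVP in the gas phase (above the reactant as the data set optimised it on its own). Between the two sides it gives a reaction energy of 14.1 kcal/mol in electronic energy at B3LYP-D3/TZVP in the gas phase (between the molecules of the two sides, each as the data set optimised it on its own). For the way back it gives a reverse barrier of 53.0 kcal/mol in electronic energy at B3LYP-D3/TZVP in the gas phase (above the product as the data set optimised it on its own).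

That leaves the verdicts, guess by guess. On the height of the barrier, the blind forecast of 48.0 kcal/mol for the barrier in electronic energy at B3LYP-D3/TZVP in the gas phase (above the reactant as the data set optimised it on its own) came out 19.2 kcal/mol too low. On the place of the saddle point between the two sides, the blind forecast that the transition state would be late does not hold: the saddle point is central. On the forming bond to the hydroxyl oxygen, the blind forecast of 1.85 Å for C5-O6 at the transition state came out 0.12 Å too long, which counts as a hit. On the breaking bond, the forecast of 1.90 Å for C2-O6 came out 0.01 Å too long, which counts as a hit.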